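In `[CH2:5]=[C:9](Br)[CH:1]=[O:6]` the bromine sits on C9, which carries the methylene end C5 on one side and the aldehyde carbon C1 with O6 on the other. The partner `[CH:4]1=[CH:7]C1` is a three-membered ring whose double bond joins C7 and C4. In the product `Br[C:9]1=[CH:1][O:6][C@H:4]2C[C@H:7]2[CH2:5]1` two new bonds, C5-C7 and O6-C4, are drawn, and a six-membered ring containing oxygen stands fused to a three-membered one. The reacting atoms form a ring of six at the endo transition state.

The forecaster reasoned that the bromine-bearing four-atom unit should accept electrons readily and that the small ring should serve as a reasonable donor. It reasoned further that the alkene carbons of the small ring would already be bent toward the shape they need, so that reaching the new bonds should cost little. For the reaction energy, the forecaster argued that trading two pi bonds for two sigma bonds should release energy, and that opening the double bond of the small ring should release a good deal on top.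

As a convention, energies are given in electronic energy at ωB97M-V/def2-TZVP//B3LYP-D3(BJ)/def2-SVP in the gas phase, unless something else is named, and a barrier is counted from the separated molecules. For the height of the saddle point, the blind forecast of 14.0 kcal/mol for the barrier in electronic energy above the separated molecules at ωB97M-V/def2-TZVP//B3LYP-D3(BJ)/def2-SVP in the gas phase lies 3.1 kcal/mol over the calculated value. On the product side, the blind forecast of -45.0 kcal/mol for the reaction energy in electronic energy between the separate, relaxed molecules of the two sides at ωB97M-V/def2-TZVP//B3LYP-D3(BJ)/def2-SVP in the gas phase lies 11.7 kcal/mol over the calculated value.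

The same saddle point carries other figures once the kind of energy changes. With vibrations at their ground level, going from electronic energy to electronic energy with zero-point energy at B3LYP-D3(BJ)/def2-SVP in the gas phase raises the barrier, counted from the separated molecules, by 1.7 kcal/mol. For the thermal step, going from electronic energy to enthalpy at B3LYP-D3(BJ)/def2-SVP in the gas phase moves the barrier, counted from the separated molecules, by 0.7 kcal/mol, which counts as about the same. The calculation then yields a barrier in free energy (harmonic, 1 atm) above the separated molecules at ωB97M-V/def2-TZVP//B3LYP-D3(BJ)/def2-SVP in the gas phase that comes to 25.0 kcal/mol. Treating the soft vibrations separately leads to a barrier in free energy (low modes after Grimme, 1 atm) above the separated molecules at ωB97M-V/def2-TZVP//B3LYP-D3(BJ)/def2-SVP in the gas phase that comes to 25.1 kcal/mol. The standard state of a free energy for dissolved species is a fixed concentration of one mole per litre for every species, in place of a fixed gas pressure. In that standard state the computed value is a barrier in free energy (low modes after Grimme, 1 M) above the separated molecules at ωB97M-V/def2-TZVP//B3LYP-D3(BJ)/def2-SVP in the gas phase that comes to 23.2 kcal/mol.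

The geometries can also be kept while the level is exchanged: the barrier in electronic energy above the separated molecules in the gas phase, always with the saddle point and the minima on both sides as optimised at B3LYP-D3(BJ)/def2-SVP, comes to 4.4 kcal/mol at B3LYP-D3(BJ)/def2-SVP, 3.9 kcal/mol at B3LYP-D3(BJ)/6-31G(d), 5.4 kcal/mol at PBE0-D3(BJ)/def2-TZVP, 11.9 kcal/mol at ωB97X-D/def2-TZVP and 10.9 kcal/mol at ωB97M-V/def2-TZVP. Against the geometry's own level, in electronic energy in the gas phase, the change from B3LYP-D3(BJ)/def2-SVP to B3LYP-D3(BJ)/6-31G(d)//B3LYP-D3(BJ)/def2-SVP moves the barrier, counted from the separated molecules, by 0.5 kcal/mol, which counts as about the same. Likewise, in electronic energy in the gas phase, the change from B3LYP-D3(BJ)/def2-SVP to PBE0-D3(BJ)/def2-TZVP//B3LYP-D3(BJ)/def2-SVP moves the barrier, counted from the separated molecules, by 1.0 kcal/mol, which counts as about the same. Finally, in electronic energy in the gas phase, the change from B3LYP-D3(BJ)/def2-SVP to ωB97X-D/def2-TZVP//B3LYP-D3(BJ)/def2-SVP raises the barrier, counted from the separated molecules, by 7.5 kcal/mol.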